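`O=C[C:1]([CH:8]=[CH2:5])=[CH2:7].C[C:2](c1ccccc1)=[S:3]`

You have two bonds to make here, C5-C2 and C7-S3, and you can find their atoms in the reaction as drawn: `O=C[C:1]([CH:8]=[CH2:5])=[CH2:7].C[C:2](c1ccccc1)=[S:3]>>C[C@:2]1(c2ccccc2)[CH2:5][CH:8]=[C:1](C=O)[CH2:7][S:3]1`. The step drawn here, read from left to right, is a hetero-Diels-Alder reaction of a diene with a thiocarbonyl compound. What stands on the left side? You have a butadiene whose two methylene ends are C5 and C7 and whose inner carbons are C8 and C1, with a formyl group on C1. Its partner is a thioketone: C2 is double-bonded to the sulfur atom S3 and bears a methyl group and a phenyl ring. Which atoms meet? The methylene end C5 bonds to the thiocarbonyl carbon C2, and the methylene end C7 bonds to S3. And which bonds are gone? In the drawing no bond breaks outright; what you lose are three double bonds. C5-C8 drops to a single bond, C1-C7 drops to a single bond, and C2-S3 drops to a single bond. C8-C1 rises to a double bond, and that is the one double bond of the new ring. What stands on the right side? You have a single molecule built on a six-membered ring of S3, C2, C5, C8, C1 and C7. C2 now has four different neighbours, namely S3, C5, the methyl group and the phenyl ring, and the product is drawn with one configuration at that centre. C5 and C7 are methylene groups of the ring, and C8 carries one hydrogen. All energies are electronic energies in the gas phase; reaction energies are differences between the separate, relaxed molecules of the two sides; one set of geometries, optimised at B3LYP-D3(BJ)/def2-SVP, serves both levels. From M06-2X/def2-TZVP to ωB97M-V/def2-TZVP this step's reaction energy goes from -40.9 kcal/mol to -43.2 kcal/mol: a shift of -2.3 kcal/mol. Among the 160 steps counted for this class, shifts run from -4.3 kcal/mol to -1.4 kcal/mol in eight cases of ten, with a median of -2.8 kcal/mol; among those counted, this step lies inside that span. As to a further step of the class, the class's rule gives that step's reaction energy at ωB97M-V/def2-TZVP as the one at M06-2X/def2-TZVP less 2.8 kcal/mol, allowing 1.5 kcal/mol (how far that span reaches from its median); the margin is on the shift between the two levels alone, not on how accurate either level is; in this class the margin exceeds half of the median shift (1.5 kcal/mol against 2.8 kcal/mol): eight of ten counted steps shift the same way, by anything from -4.3 kcal/mol to -1.4 kcal/mol, so the rule gives the direction rather than the size. This step by the rule: -40.9 kcal/mol less 2.8 kcal/mol comes to -43.7 kcal/mol; the calculation at ωB97M-V/def2-TZVP has -43.2 kcal/mol, a gap of 0.5 kcal/mol, inside the margin; if the 2.8 kcal/mol is left out, the gap comes to 2.3 kcal/mol.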